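In the reactant `COC(=O)[C:1]1=[CH:7][C@@H:4]2C[C@H](CC#N)[C@H:3]1[O:5][C:9]2=O`, the reacting carbon C3 carries a hydrogen and the ring oxygen O5, and its neighbour C1 bears the methyl ester group; the other neighbour of C3 is a ring carbon with a hydrogen and a cyanomethyl group. The reacting carbon C4 carries a hydrogen and the carbonyl carbon C9, and its ring neighbours are a methylene carbon and C7, a carbon with one hydrogen that is joined to C1 by a double bond. The drawn carbocycle has six ring atoms, and a lactone bridge of one oxygen and one carbonyl carbon spans it. The product side holds two molecules: the cyclohexadiene `COC(=O)[C:1]1=[CH:3][C@@H](CC#N)C[CH:4]=[CH:7]1` and carbon dioxide, `O=[C:9]=[O:5]`. The step drawn here, read from left to right, is a retro-Diels-Alder loss of carbon dioxide from the bicyclic adduct of a 2-pyrone and an alkene.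

Two bonds break: C4-C9 and C3-O5. The drawing holds no new bond between atoms that stand apart in the reactant. C1-C3 rises to a double bond, C4-C7 rises to a double bond, and C7-C1 drops to a single bond. O5-C9 rises to a double bond, and C9 ends with two double bonds to oxygen. In the cyclohexadiene, C3, C1, C7 and C4 form the chain of the diene, with C1 and C7 as its inner carbons and the ester group on an inner carbon. C3 and C4 are stereocentres in the reactant and ring alkene carbons in the product.

A reaction energy is the difference between the separate, relaxed molecules of the two sides; both levels are run on one set of geometries, from B3LYP-D3(BJ)/def2-SVP; all energies are electronic energies in the gas phase. For this step the calculation gives a reaction energy of -10.7 kcal/mol at B3LYP/def2-SVP and of -2.7 kcal/mol at B3LYP-D3(BJ)/def2-SVP, a shift of +8.0 kcal/mol. Within the class, over 384 counted steps, the median shift is +6.2 kcal/mol and eight of ten fall between +5.5 kcal/mol and +7.2 kcal/mol; this step is among those counted and lies over that span. Given a further step of the class, add 6.2 kcal/mol to its reaction energy at B3LYP/def2-SVP to estimate the one at B3LYP-D3(BJ)/def2-SVP, with a margin of 1.0 kcal/mol, as far as that span reaches from the median; such a margin covers the move from one level to the other and says nothing of the error left at the second. Applied to this step, the rule turns -10.7 kcal/mol into -4.5 kcal/mol (plus 6.2 kcal/mol), against -2.7 kcal/mol at B3LYP-D3(BJ)/def2-SVP; the difference, 1.8 kcal/mol, is outside the margin.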